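The ring of atoms in which the bonds change, in the reaction `C[N+:1](=[CH2:7])[CH2-:9].CO[C:3](C)=[CH2:5]>>CO[C@@:3]1(C)[CH2:9][N:1](C)[CH2:7][CH2:5]1`, has five atoms at the saddle point: N1, C7, C5, C3 and C9. As drawn, from left to right, this step is a 1,3-dipolar cycloaddition of an azomethine ylide to an alkene. The ylide `[CH2:7]=[N+:1]([CH2-:9])C` has a methyl group and a formal positive charge on N1, which is joined by a double bond to the methylene carbon C7 and by a single bond to C9, a methylene carbon with a formal negative charge. The alkene `[CH2:5]=[C:3](C)OC` carries a methoxy group and a methyl group on C3, and its double bond joins C3 to the methylene carbon C5. Two bonds form: C7-C5 and C9-C3. C7-N1 drops to a single bond, and so does C5-C3. New in the product `CO[C@:3]1(C)[CH2:5][CH2:7][N:1](C)[CH2:9]1` is a five-membered ring with a neutral amine nitrogen at N1, and C3 is now a stereocentre bearing methoxy, methyl and two ring carbons. Both barriers start from the separated molecules; B3LYP-D3(BJ)/def2-SVP is the level of geometries, harmonic frequencies and energies alike; the gases are ideal, 1 atm each, 298.15 K; in this class two molecules meet at the saddle point. The Gibbs free energy of activation is the electronic barrier plus the changes in zero-point energy and thermal enthalpy, plus the entropy term, which is minus the temperature times the change in entropy. This step shows 2.7 kcal/mol as electronic barrier and 17.5 kcal/mol in free energy, hence a correction of +14.8 kcal/mol. Two molecules become one unit at the saddle point, so free motion turns into vibration: the entropy term alone comes to +13.9 kcal/mol. Among 170 steps of this class the correction runs from +13.3 kcal/mol to +15.2 kcal/mol in four cases of five, with +14.3 kcal/mol as its median; the step told here lies inside that range. The rule to carry over: electronic barrier plus 14.3 kcal/mol gives the barrier in free energy, within 1.0 kcal/mol for at least four in five counted steps. Here: 17.0 kcal/mol by the sum, 17.5 kcal/mol by the calculation: 0.5 kcal/mol apart, inside the margin.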